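Start with the groups at the reacting atoms in `C[OH:5].[H]/N=[CH:8]\[CH2:3]C>>C[CH3:3].[H]/N=[CH:8]\[O:5]C`: O5 carries a methyl group, C3 carries a methyl group and two hydrogens, and C8 carries a hydrogen and a doubly bonded nitrogen with a hydrogen of its own. A class here gathers steps in which the same bonds change; in this step a carbon-hydrogen bond forms, a carbon-oxygen bond forms, a carbon-carbon bond breaks and a hydrogen-oxygen bond breaks; its fellow members are steps that start from two molecules, from a public data set, recomputed here. The class takes in which changing bonds share an atom and leaves out all else in a structure; in size the members go up to 10 non-hydrogen atoms.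

What are the two molecules, then? The first is methanol, `C[OH:5]`, where H5 is the hydroxyl hydrogen on O5. The second is an imine, `[H]/N=[CH:8]\[CH2:3]C`, where C8 is the imine carbon and C3 is the methylene carbon joined to it. Each molecule brings two of the reacting atoms: methanol gives O5 and H5, and the imine gives C3 and C8. Which bonds change? O5-H5 breaks, and C3-C8 breaks. C3-H5 forms, and C8-O5 forms. What do those four atoms do at the saddle point? There, C3, H5, O5 and C8 form a ring of four atoms. And what is new on the right? C3 now bears the former H5 and stands in ethane, `CC`, while C8 now bears O5 with its methyl group and stands in methyl formimidate, `[H]/N=C\OC`.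

Electronic energies in the gas phase, barriers from the separated molecules; both levels on geometries from B3LYP-D3(BJ)/def2-SVP. This step's barrier is 79.7 kcal/mol at B3LYP/def2-SVP and 75.9 kcal/mol at B3LYP-D3(BJ)/def2-SVP: it moves by -3.8 kcal/mol. Of its class 69 steps are computed alike: for them that move has a median of -4.2 kcal/mol, and eight of ten lie between -5.2 kcal/mol and -3.4 kcal/mol: this step lies inside that span. The barrier at B3LYP-D3(BJ)/def2-SVP of a next step computed alike is estimated by its barrier at B3LYP/def2-SVP with the class's median added, give or take 1.0 kcal/mol: it held in eight of ten or more of these steps. Left as it stands, this step's 79.7 kcal/mol at B3LYP/def2-SVP lies 3.8 kcal/mol from its barrier at B3LYP-D3(BJ)/def2-SVP; once the median is added the distance is 0.4 kcal/mol (the sum: 75.5 kcal/mol): within the allowance. This step belongs to the 69 steps counted.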